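How close must the end oxygen get to the ring carbon before this closure is over its saddle point? I start from the drawing: `CC1(C2CC2)C[C:2](=[O+:9][O-:7])C1>>CC1(C2CC2)C[C:2]2(C1)[O:9][O:7]2`. As drawn, from left to right, this step is a closure of a carbonyl oxide to a dioxirane.

I read the reactant now. It holds a four-membered carbon ring. One ring carbon carries a methyl group and a cyclopropyl group. C2 is the ring carbon across from that one. O9 is bonded to C2, and O7 is bonded to O9. O9 carries the formal plus charge and O7 the formal minus charge.

Next I read the product. It holds a three-membered ring of one carbon and two oxygens, and that carbon is shared with the four-membered carbon ring. The product drawing carries no formal charges. In the drawn reactant, C2 has three bonded neighbours. In the drawn product it has four: two ring carbons, O9 and O7. O9 keeps its bond to O7 in both drawings.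

I list the changes. C2-O7 forms. C2-O9 drops to a single bond. Neither the methyl group nor the cyclopropyl group has a bond that changes as drawn.

That leaves me with open questions. How long is C2-O7 at the saddle point? How far have the two bonds on C2 moved by then? Does charge shift on C2 and O7? Is there a stop on the way?

I take them in turn. Bond orders are Wiberg bond orders in the IAO basis and charges are IAO charges, at B3LYP-D3(BJ)/def2-SVP. The optimised saddle point has C2-O7 at 2.00 Å at the transition state. The finished ring has C2-O7 at 1.38 Å at the product end of the path.

Now the bond orders. The saddle point carries C2-O7 with a bond order of 0.35 at the transition state beside C2-O9 with a bond order of 1.38. C2-O7 has covered 11% of the way to its product bond order. Where does that put the saddle point between the two ends? The saddle point is early.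

Now the charges, atom by atom. The reactant has 0.31 e on C2 at the reactant end of the path and -0.48 e on O7. I move along the path and find 0.44 e on C2 at the transition state and -0.44 e on O7.

The stop comes next. The path has a single stage.

I need the height now. The level is M06-2X/def2-TZVP//B3LYP-D3(BJ)/def2-SVP in the gas phase, the energies are given in free energy (low modes after Grimme, 1 atm) and a barrier is counted from the minimum at the reactant end of the path, unless something else is named. In the calculation, the barrier in free energy (low modes after Grimme, 1 atm) above the minimum at the reactant end of the path in the gas phase, always with the saddle point and the minima on both sides as optimised at B3LYP-D3(BJ)/def2-SVP, comes to 19.1 kcal/mol at B3LYP-D3(BJ)/def2-SVP, 17.9 kcal/mol at B3LYP-D3(BJ)/def2-TZVP, 20.3 kcal/mol at PBE0-D3(BJ)/def2-SVP, 16.6 kcal/mol at ωB97M-V/def2-TZVP and 19.5 kcal/mol at M06-2X/def2-TZVP.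

Does a surrounding medium shift that height? Going from the gas phase to the SMD (solvation model based on density) continuum model of acetonitrile at B3LYP-D3(BJ)/def2-SVP, in electronic energy, moves the barrier, counted from the reactant at its lowest located minimum, by 0.3 kcal/mol: the two values count as about the same.

My last question: where does the step end? The closure comes out with a reaction energy that comes to -25.7 kcal/mol in free energy (low modes after Grimme, 1 atm) between the minima at the two ends of the path at M06-2X/def2-TZVP//B3LYP-D3(BJ)/def2-SVP in the gas phase.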